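`C[C:7](C)(C)[NH:4][CH2:9][N:5]=O`

Which bonds have to be made and which broken among C7, N4, C9 and N5 in `C[C:7](C)(C)[NH:4][CH2:9][N:5]=O>>C[C:7](C)(C)[N:5]=O.[NH:4]=[CH2:9]`? Sorted by what happens to the bonds, this step stands with steps that start from one molecule, from a public data set, recomputed alike, in which likewise a carbon-nitrogen bond forms, two carbon-nitrogen bonds break and a carbon-nitrogen single bond becomes a double bond. Of a structure only the changing bonds, and which of them have an atom in common, decide on membership; 10 non-hydrogen atoms is the largest member's size.

Read it on the labels. You make C7-N5, and you break C7-N4 and C9-N5. What are you starting from? One open chain, a secondary amine whose nitrogen, N4, carries one hydrogen and two carbons. One of those carbons is C7, the quaternary centre of a tert-butyl group, with three methyl groups on it and no hydrogen. The other is C9, a methylene carbon with two hydrogens. C9 also bears N5, the nitrogen of a nitroso group, and N5 has a double bond to oxygen and no hydrogen.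

And what is new in the products? C9-N4 rises to a double bond, which gives methanimine, with one hydrogen on N4 and two on C9. The other product is the tert-butyl nitroso compound. What do the reacting atoms do at the saddle point? There C7, N4, C9 and N5 form a ring of four atoms.

Both barriers are electronic energies in the gas phase, counted from the minimum at the reactant end of the path, on geometries from B3LYP-D3(BJ)/def2-SVP. The barrier of this step: 64.8 kcal/mol at B3LYP-D3(BJ)/def2-SVP; 74.1 kcal/mol at ωB97M-V/def2-TZVP; the move, +9.3 kcal/mol. For that change the class's median is +0.1 kcal/mol over 162 steps computed alike; eight of ten lie between -2.4 kcal/mol and +4.5 kcal/mol; this step lies over the upper end of that span. In the median the class hardly moves, by +0.1 kcal/mol: what matters is the allowance; for a next step of this class computed alike, add the class's median to its barrier at B3LYP-D3(BJ)/def2-SVP and allow 4.4 kcal/mol either way for the barrier at ωB97M-V/def2-TZVP: it held in eight of ten or more of these steps. This step's own barriers, 64.8 kcal/mol at B3LYP-D3(BJ)/def2-SVP and 74.1 kcal/mol at ωB97M-V/def2-TZVP, differ by 9.3 kcal/mol; adding the median gives 64.9 kcal/mol and leaves 9.2 kcal/mol: outside the allowance. This step is itself among the 162 steps counted.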